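`C[CH:7]([C:6]#N)[C:2](=O)[O:8]N`

Bonds to track, by their labels, are O8-C6, C7-C6, C2-O8 and C7-C2 in `C[CH:7]([C:6]#N)[C:2](=O)[O:8]N>>C[CH:7]=[C:2]=O.N#[C:6][O:8]N`. A carbon-oxygen bond forms, a carbon-carbon bond breaks, a carbon-oxygen bond breaks and a carbon-carbon single bond becomes a double bond: this pattern the step shares with the other members of its class, steps that start from one molecule, all from two public data sets, all recomputed alike. Of a structure only the changing bonds, and which of them have an atom in common, decide on membership; 10 non-hydrogen atoms is the largest member's size. The reactant is a single open-chain molecule, an ester whose carbonyl carbon is C2. C2 bears a doubly bonded oxygen and the singly bonded O8, and O8 carries an amino group. C7, the neighbour of C2, bears a methyl group, one hydrogen and the cyano group, whose carbon is C6 with its triple bond to nitrogen. In the drawing O8 and C6 lie three bonds apart, along the path through C2 and C7. No formal charges appear on either side of the arrow. In this step O8-C6 forms, C7-C6 breaks, C2-O8 breaks and C7-C2 rises to a double bond. At the saddle point C7, C6, O8 and C2 form a ring of four atoms. The new bonds give two molecules: `C[CH:7]=[C:2]=O`, a ketene whose C2 bears double bonds to C7 and to its oxygen, and `N#[C:6][O:8]N`, where the cyano carbon C6 now bears O8. Both barriers are electronic energies in the gas phase, counted from the minimum at the reactant end of the path, on geometries from B3LYP-D3(BJ)/def2-SVP. -0.2 kcal/mol: by so much this step's barrier moves from B3LYP/def2-SVP, 83.0 kcal/mol, to B3LYP-D3(BJ)/def2-SVP, 82.8 kcal/mol. Its class, 343 steps computed alike, has a median of -0.1 kcal/mol for that change, with eight of ten from -0.8 kcal/mol to +0.4 kcal/mol: this step lies inside that span. In the median the class hardly moves, by -0.1 kcal/mol: what matters is the allowance; for a next step computed alike expect the barrier at B3LYP-D3(BJ)/def2-SVP within 0.7 kcal/mol of its barrier at B3LYP/def2-SVP plus the class's median: it held in eight of ten or more of these steps. With nothing added this step's barriers at B3LYP/def2-SVP and at B3LYP-D3(BJ)/def2-SVP lie 0.2 kcal/mol apart; adding the median gives 82.9 kcal/mol and leaves 0.1 kcal/mol: within the allowance. This step belongs to the 343 steps counted.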